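`C/[CH:1]=[CH:3]\N.C[C:5](N)=[O:6]`

Which bonds do you have to make here? C5-C1 and O6-C3, in `C/[CH:1]=[CH:3]\N.C[C:5](N)=[O:6]>>C[C@@:5]1(N)[O:6][C@@H:3](N)[C@H:1]1C`. The steps classed with this one are steps that start from two molecules, taken from a public data set and computed anew; they share one pattern of bonds with it: a carbon-carbon bond forms, a carbon-oxygen bond forms, a carbon-carbon double bond becomes a single bond and a carbon-oxygen double bond becomes a single bond. The sorting looks at the changing bonds and at which of them share an atom, at nothing beyond in the molecules; the members hold up to 10 non-hydrogen atoms.

Now look at the two molecules. The one on the left, `C/[CH:1]=[CH:3]\N`, is an enamine: C1 and C3 share a carbon-carbon double bond, with a methyl group and a hydrogen on C1, and an amino group and a hydrogen on C3. The partner, `C[C:5](N)=[O:6]`, is acetamide: C5 carries a methyl group and an amino group and is double-bonded to the oxygen O6. What happens to those two double bonds? C3-C1 drops to a single bond, and C5-O6 drops to a single bond. C5-C1 forms, joining the amide carbon to the methyl-bearing end of the enamine. O6-C3 forms, joining the oxygen to the amino-bearing end. What do you see at the saddle point? There the reacting atoms form a ring of four atoms. The product `C[C@@H:1]1[C@H:3](N)[O:6][C@@:5]1(C)N` is an oxetane, with a new ring of three carbons and one oxygen. C5 now bears four different groups, its former carbonyl oxygen among them, and C3 holds an oxygen and a nitrogen on the one carbon.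

Barriers from the separated molecules, in electronic energy, in the gas phase, on geometries optimised at B3LYP-D3(BJ)/def2-SVP. 46.2 kcal/mol at M06-2X/def2-TZVP, 45.1 kcal/mol at ωB97M-V/def2-TZVP: this step's barrier moves by -1.1 kcal/mol between the two. The 193 steps of its class computed alike show -1.5 kcal/mol in the median for that change, eight of ten between -2.3 kcal/mol and -0.9 kcal/mol: this step lies inside that span. What carries over to a next step computed alike is the barrier at M06-2X/def2-TZVP plus the class's median, with an allowance of 0.8 kcal/mol, as an estimate of the barrier at ωB97M-V/def2-TZVP: of the steps counted, eight of ten or more bear that out. Taken as it is, this step's barrier at M06-2X/def2-TZVP misses the one at ωB97M-V/def2-TZVP by 1.1 kcal/mol; with the median added it reads 44.7 kcal/mol and misses by 0.4 kcal/mol: within the allowance. This step is itself among the 193 steps counted.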